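`Fc1c(F)c(F)c([N:7]=[N+:1]=[N-:3])c(F)c1F.O=C(C(F)(F)F)[CH:5]=[CH2:9]`

Start with the ring of five atoms in which the bonds change, and trace it round with me: N7, N1 and N3 are the three nitrogens of the azide, and C5 and C9 are the two carbons of the alkene double bond. Here is the reaction as drawn, with those labels on the atoms: `Fc1c(F)c(F)c([N:7]=[N+:1]=[N-:3])c(F)c1F.O=C(C(F)(F)F)[CH:5]=[CH2:9]>>O=C(C(F)(F)F)[C@H:5]1[N:7](c2c(F)c(F)c(F)c(F)c2F)[N:1]=[N:3][CH2:9]1`. As drawn, from left to right, this step is a 1,3-dipolar cycloaddition of an azide to an alkene.

Now read the structures. In the azide the chain runs N7, N1, N3, and N7 is the nitrogen that carries the pentafluorophenyl ring. N3 is the open end of the chain, bonded to N1 alone. In the alkene, C5 is the carbon that carries the carbonyl group with its trifluoromethyl group, and C9 is the methylene end. Compare the two sides of the reaction and you can name what must change. Two bonds form, N7-C5 and N3-C9. C5-C9 drops to a single bond, and so does N7-N1. The product is a five-membered ring. You will see that the aryl ring stays on N7 and the carbonyl group stays on C5, which is now a ring carbon.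

You need two conventions before we walk along the path. For the energies, unless something else is named, barriers are counted from the complex of the two partners and given in electronic energy, in the gas phase, at B3LYP-D3(BJ)/def2-SVP. For the bonds, bond orders are Wiberg bond orders in the IAO basis.

Keep your eye on two pairs of atoms, N7 with C5 and N3 with C9. Once 3% of the stretch of the path in which the bonds change lies behind, the electronic energy at B3LYP-D3(BJ)/def2-SVP in the gas phase has come to 8.0 kcal/mol above the complex of the two partners; N7-C5 measures 2.58 Å (bond order 0.04), N3-C9 measures 2.56 Å (0.07).

Where does the transition state lie? 48% of the stretch of the path in which the bonds change lies before the transition state. How high does it stand? In the calculation, the climb to it comes out as an 18.3 kcal/mol barrier above the complex of the two partners, in electronic energy at B3LYP-D3(BJ)/def2-SVP in the gas phase. Right beside that figure goes a 22.3 kcal/mol barrier above the complex of the two partners, in electronic energy at ωB97M-V/def2-TZVP//B3LYP-D3(BJ)/def2-SVP in the gas phase. The transition state is s-trans: the non-reacting carbonyl group on C5 has its oxygen on the side of its bond to C5 away from the double bond C5-C9. And how far have the two forming bonds come at that saddle point? At the transition state the two forming bonds stand, on average, at 39% of their change in bond order; under 40% counts as early and over 60% as late, so it is early; the per cent of the stretch measures something else, the place on the way. The path has a single stage.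

Go on along the path now, and read N7-C5 and N3-C9 again. Once 97% of the stretch of the path in which the bonds change lies behind, the electronic energy at B3LYP-D3(BJ)/def2-SVP in the gas phase has come to 3.7 kcal/mol below the complex of the two partners; N7-C5 measures 1.63 Å (bond order 0.83), N3-C9 measures 1.50 Å (0.97).

The point at 97% of that stretch is not the path's end: its energy stands 8.4 kcal/mol above the minimum at the product end of the path. The calculation gives a reaction energy of -12.1 kcal/mol between the minima at the two ends of the path, in electronic energy at B3LYP-D3(BJ)/def2-SVP in the gas phase.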